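Let us put the step on the board and take our time with it: `C[C@@H:4]1[O:1][C:6](=O)[CH2:7][CH:3]=[C:5]1Oc1ccccc1>>C/[CH:4]=[C:5](\Oc1ccccc1)[CH:3]=[CH2:7].O=[C:6]=[O:1]`. The forecaster pictured the ester group leaving the ring as carbon dioxide, with the ring carbons becoming the diene.

The step drawn here, read from left to right, is a retro-hetero-Diels-Alder loss of carbon dioxide from a 3,6-dihydro-2-pyranone to a diene.

We read the reactant slowly. It is a six-membered ring. O1 is joined to the carbonyl carbon C6 and to C4, and C4 carries the methyl group. C5 carries the phenoxy group and has its double bond to C3. C3 is joined to the methylene carbon C7, and C7 is bonded to C6. The bonds that must break are C7-C6 and C4-O1. On the way to the drawn products C3-C5 drops to a single bond, C7-C3 rises to a double bond, C5-C4 rises to a double bond, and O1-C6 rises to a double bond.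

The forecaster reasoned that the methyl group on C4 would make the allylic carbon-oxygen bond easier to stretch. It reasoned that a secondary allylic carbon would carry partial positive charge better as that bond lengthened. The phenoxy group on C5 was thought to stabilise the partial cationic character spreading over C4, C5 and C3, but this is probably mistaken, since the group sits on the middle carbon of that allyl unit and such a charge lies mainly on the two ends. The forecaster judged C7-C6 to be the stiffer bond. It pictured the carbon-carbon distance at the saddle point as somewhat longer in absolute terms than the carbon-oxygen distance. In the forecaster's view the two substituents should bring the barrier somewhat below that of the unsubstituted parent. The forecaster judged that the transition state would be central, since the energy change should be close to neutral and both bonds should stand roughly midway.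

Now we turn to the saddle point and take the bonds one at a time. The calculation starts us at C7-C6 at 1.52 Å at the reactant end of the path and brings us to C7-C6 at 1.73 Å at the transition state. The forecast of 2.20 Å for C7-C6 is 0.47 Å longer than the calculated value. Then comes the carbon-oxygen bond, and on the board we write C4-O1 at 1.44 Å at the reactant end of the path and C4-O1 at 2.21 Å at the transition state. The forecast of 2.10 Å for C4-O1 is 0.11 Å shorter than the calculated value and counts as a hit.

Now we come to energies. Energies are given in electronic energy at ωB97M-V/def2-TZVP//B3LYP-D3(BJ)/def2-SVP in the gas phase, unless something else is named, and a barrier is counted from the reactant at its lowest located minimum. Between the two sides of the step we find a reaction energy in electronic energy between the separate, relaxed molecules of the two sides at ωB97M-V/def2-TZVP//B3LYP-D3(BJ)/def2-SVP in the gas phase that comes to 2.3 kcal/mol. Continuum media bring in a further comparison. Going from the gas phase to a conductor-like polarizable continuum model of acetonitrile at B3LYP-D3(BJ)/def2-SVP, in electronic energy, lowers the barrier, counted from the reactant at its lowest located minimum, by 2.6 kcal/mol. Going from the gas phase to a conductor-like polarizable continuum model of toluene at B3LYP-D3(BJ)/def2-SVP, in electronic energy, lowers the barrier, counted from the reactant at its lowest located minimum, by 1.3 kcal/mol. How high is the climb in the gas phase? The barrier in electronic energy above the reactant at its lowest located minimum in the gas phase, always with the saddle point and the minima on both sides as optimised at B3LYP-D3(BJ)/def2-SVP, comes to 35.8 kcal/mol at B3LYP-D3(BJ)/def2-SVP, 33.7 kcal/mol at B3LYP-D3(BJ)/def2-TZVP, 42.9 kcal/mol at M06-2X/6-311+G(d,p), 40.9 kcal/mol at PBE0-D3(BJ)/def2-SVP and 42.7 kcal/mol at ωB97M-V/def2-TZVP. The blind forecast of 36.0 kcal/mol for the barrier in electronic energy above the reactant at its lowest located minimum at ωB97M-V/def2-TZVP//B3LYP-D3(BJ)/def2-SVP in the gas phase lies 6.7 kcal/mol under the calculated value.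

What does the saddle point look like, bond by bond? Bond orders are Wiberg bond orders in the IAO basis and charges are IAO charges, at B3LYP-D3(BJ)/def2-SVP. The two breaking bonds carry a C7-C6 bond order of 0.66 at the transition state and a C4-O1 bond order of 0.26. Along the ring carbons we read a C7-C3 bond order of 1.26, a C5-C4 bond order of 1.37 and a C3-C5 bond order of 1.43. The carbonyl carbon and the ring oxygen show an O1-C6 bond order of 1.47. We follow O1 with a charge of -0.34 e at the reactant end of the path to O1 with a charge of -0.47 e at the transition state. Beside it we write C6 with a charge of 0.52 e at the reactant end of the path and C6 with a charge of 0.53 e at the transition state.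

How far have the bonds come? C7-C6 has made 31% of its change in bond order, and C4-O1 has made 71% of its change in bond order. Against the guess that both bonds would stand roughly midway, C7-C6 falls short of that point and C4-O1 lies beyond it. C4-O1 is further along than C7-C6 at the transition state. On average the two breaking bonds stand at 51% of their change in bond order at the transition state, with a synchronicity of 0.61 at the transition state. Along the path the bonds change in one stage. The blind forecast that the transition state would be central holds: this is a central transition state.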